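Start with the groups on the reacting atoms in `[CH2:1]=[N+:2]=[N-:6].CC(=O)[C:7](C)=[CH2:3]>>CC(=O)[C@:7]1(C)[N:6]=[N:2][CH2:1][CH2:3]1`. As drawn, from left to right, this step is a 1,3-dipolar cycloaddition of a diazo compound to an alkene.

The diazo compound is `[CH2:1]=[N+:2]=[N-:6]`, diazomethane itself. Its carbon, C1, carries two hydrogens and nothing else, and the chain runs from C1 through N2 to the end nitrogen, N6. As drawn, N2 bears a positive formal charge and N6 a negative one. No substituent sits anywhere on this chain.

The alkene is `CC(=O)[C:7](C)=[CH2:3]`, and its two carbons are quite different. C3 is a bare methylene end with two hydrogens. C7 carries two groups: a methyl group and an acetyl group, whose carbonyl carbon is bonded straight to C7. That carbonyl carbon is a neighbour of C7 and stands two bonds away from C3. Every substituent of the alkene therefore stands on C7, and the carbonyl oxygen takes no part in the bond changes as drawn.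

Now pair up the ends. Two new bonds form. C1-C3 joins the methylene carbon of the diazo compound to the methylene end of the alkene. N6-C7 joins the end nitrogen to the carbon that holds the methyl and acetyl groups. C1-N2 drops to a single bond, and C3-C7 drops to a single bond.

The product is `CC(=O)[C@:7]1(C)[N:6]=[N:2][CH2:1][CH2:3]1`, a five-membered ring made of C7, N6, N2, C1 and C3, with a double bond between the two nitrogens. Both formal charges are gone in this structure. C1 and C3 are now neighbouring ring methylene groups, each with its two hydrogens. C7 has no hydrogen: it is bonded to N6, to C3, to the methyl group and to the acetyl group, and it is drawn as a stereocentre.

At the saddle point the reacting atoms form a ring of five atoms, and the acetyl group's carbonyl is s-cis to the reacting C3-C7 double bond.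

Counted from the complex of the two partners, the energies are electronic, at B3LYP-D3(BJ)/def2-SVP in the gas phase; how far a bond has come is measured by the share made of its change in Wiberg bond order from end to end of the path. This step's barrier is 12.1 kcal/mol and its reaction energy -27.5 kcal/mol. The saddle point has C1-C3 at 2.16 Å (bond order 0.39) and N6-C7 at 2.50 Å (bond order 0.19). At the saddle point the two forming bonds have come 29% of their way on the mean; its class, 657 steps computed alike, has a median of 34%, with eight of ten from 27% to 39%: this step lies inside that span. Up to a reaction energy of -23.3 kcal/mol, their median, these steps make up the more downhill half, with saddle points at a median of 32%; the other half at 37%: in this class the bonds have come less far at the saddle points of the more downhill steps; this step is of the more downhill half. Its class beside two others computed alike, in the order of their median reaction energies; each gives that median and the median of how far the bonds have come at the saddle points: a retro-Diels-Alder loss of dinitrogen from a 3,6-dihydropyridazine to a diene, 274 steps: -31.5 kcal/mol, 38%; this step's class, 657 steps: -23.3 kcal/mol, 34%; a Nazarov cyclisation, 34 steps: -2.8 kcal/mol, 45%. B3LYP-D3(BJ)/def2-SVP puts this step's reaction energy too high: on the same geometries ωB97M-V/def2-TZVP gives -34.8 kcal/mol. At ωB97M-V/def2-TZVP the median reaction energy for this step's class would be about -31 kcal/mol in place of -23.3 kcal/mol.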